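The bonds you have to make are labelled in this drawing: `CC(=O)N[c:5]1o[cH:3][cH:7][cH:6]1.COC(=O)C[CH:8]=[O:9]>>COC(=O)C[C@H:8]1[C@@H:3]2O[C@@:5](NC(C)=O)([CH:6]=[CH:7]2)[O:9]1`. They are C3-C8 and C5-O9. The step drawn here, read from left to right, is a hetero-Diels-Alder reaction of a diene with a heterodienophile.

Read the left side with me. In the five-membered ring, C3 and C5 both stand next to the ring oxygen, and C5 carries the nitrogen of the amide group. C3 is joined to C7, C7 to C6, and C6 to C5. In the other molecule, C8 is the aldehyde carbon and O9 its oxygen. And what has to break? The drawing marks nothing that is cut outright, but C8-O9 drops to a single bond. In the ring, C3-C7 drops to a single bond, C6-C5 drops to a single bond as well, and C7-C6 rises to a double bond.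

Where does the geometry come from? The saddle point and the minima on both sides were optimised at B3LYP-D3(BJ)/def2-SVP. At the saddle point, the reacting atoms form a ring of six atoms, and the shape is endo. Every other level you meet today is a single point on those geometries. Two questions are open. How high is the barrier at each level? And how far apart do the levels put it?

Fix the convention for what comes: the setting, unless another is named: electronic energy, B3LYP-D3(BJ)/def2-SVP, the gas phase, with a barrier measured from the separated molecules. The geometry's own level gives the step a 14.0 kcal/mol barrier at B3LYP-D3(BJ)/def2-SVP in the gas phase, in electronic energy, above the separated molecules. The first single point returns a 20.9 kcal/mol barrier at B3LYP/6-31G(d)//B3LYP-D3(BJ)/def2-SVP in the gas phase, in electronic energy, above the separated molecules. The next one yields a 16.6 kcal/mol barrier at M06-2X/6-311+G(d,p)//B3LYP-D3(BJ)/def2-SVP in the gas phase, in electronic energy, above the separated molecules. Then comes an 18.0 kcal/mol barrier at M06-2X/def2-TZVP//B3LYP-D3(BJ)/def2-SVP in the gas phase, in electronic energy, above the separated molecules. The fourth single point brings a 15.7 kcal/mol barrier at ωB97M-V/def2-TZVP//B3LYP-D3(BJ)/def2-SVP in the gas phase, in electronic energy, above the separated molecules. The last one gives an 18.7 kcal/mol barrier at ωB97X-D/def2-TZVP//B3LYP-D3(BJ)/def2-SVP in the gas phase, in electronic energy, above the separated molecules.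

Now turn to the two ends of the path. What lies between the two sides of the drawing? The geometry's own level has a reaction energy of 0.8 kcal/mol at B3LYP-D3(BJ)/def2-SVP in the gas phase, in electronic energy, between the separate, relaxed molecules of the two sides. Beside it stands a reaction energy of 6.5 kcal/mol at B3LYP/6-31G(d)//B3LYP-D3(BJ)/def2-SVP in the gas phase, in electronic energy, between the separate, relaxed molecules of the two sides. The next entry is a reaction energy of -2.8 kcal/mol at M06-2X/6-311+G(d,p)//B3LYP-D3(BJ)/def2-SVP in the gas phase, in electronic energy, between the separate, relaxed molecules of the two sides. After it you find a reaction energy of -1.4 kcal/mol at M06-2X/def2-TZVP//B3LYP-D3(BJ)/def2-SVP in the gas phase, in electronic energy, between the separate, relaxed molecules of the two sides. Then comes a reaction energy of -4.3 kcal/mol at ωB97M-V/def2-TZVP//B3LYP-D3(BJ)/def2-SVP in the gas phase, in electronic energy, between the separate, relaxed molecules of the two sides. The last entry is a reaction energy of 0.7 kcal/mol at ωB97X-D/def2-TZVP//B3LYP-D3(BJ)/def2-SVP in the gas phase, in electronic energy, between the separate, relaxed molecules of the two sides.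

Back to the barrier, then. How far does each single point lie from the geometry's own level? Keep the same order. Set against B3LYP-D3(BJ)/def2-SVP, B3LYP/6-31G(d)//B3LYP-D3(BJ)/def2-SVP raises the barrier, counted from the separated molecules, by 6.9 kcal/mol; both barriers are in electronic energy in the gas phase. Next in line, set against B3LYP-D3(BJ)/def2-SVP, M06-2X/6-311+G(d,p)//B3LYP-D3(BJ)/def2-SVP raises the barrier, counted from the separated molecules, by 2.6 kcal/mol; both barriers are in electronic energy in the gas phase. The third case is this: set against B3LYP-D3(BJ)/def2-SVP, M06-2X/def2-TZVP//B3LYP-D3(BJ)/def2-SVP raises the barrier, counted from the separated molecules, by 4.0 kcal/mol; both barriers are in electronic energy in the gas phase. For the fourth, set against B3LYP-D3(BJ)/def2-SVP, ωB97M-V/def2-TZVP//B3LYP-D3(BJ)/def2-SVP raises the barrier, counted from the separated molecules, by 1.7 kcal/mol; both barriers are in electronic energy in the gas phase. And for the fifth, set against B3LYP-D3(BJ)/def2-SVP, ωB97X-D/def2-TZVP//B3LYP-D3(BJ)/def2-SVP raises the barrier, counted from the separated molecules, by 4.7 kcal/mol; both barriers are in electronic energy in the gas phase.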